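`Br/[CH:7]=[CH:8]/[CH:2]=[CH2:5].CNC(=O)[CH:9]=[CH2:4]`

Let's start with what you can read straight off the drawings. The diene is the same molecule in every member, `[CH2:5]=[CH:2]/[CH:8]=[CH:7]/Br`. One of its ends, C5, is a bare methylene carbon, and the other end, C7, carries the bromine. Its partner is a substituted ethylene: C4 is again a methylene end, and C9 carries the group that varies. In all five members a carbonyl carbon sits directly on C9. Here is one full case, the methylcarbamoyl member: `Br/[CH:7]=[CH:8]/[CH:2]=[CH2:5].CNC(=O)[CH:9]=[CH2:4]>>CNC(=O)[C@@H:9]1[C@@H:7](Br)[CH:8]=[CH:2][CH2:5][CH2:4]1`.

What happens to the bonds? C5-C4 forms and C7-C9 forms, so the reacting atoms make a ring of six atoms at the transition state. C2-C8 rises to a double bond. C5-C2 drops to a single bond, C8-C7 drops to a single bond and C4-C9 drops to a single bond. In the product of that member, `CNC(=O)[C@H:9]1[CH2:4][CH2:5][CH:2]=[CH:8][C@@H:7]1Br`, C7 and C9 are neighbours in the ring, with the bromine on one and the carbonyl group on the other.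

So what differs? The atom that the carbonyl carbon carries beside its own oxygen, two bonds from C9. Three members put nitrogen there: the carbamoyl member `C=CC(N)=O`, the methylcarbamoyl member `C=CC(=O)NC` and the dimethylcarbamoyl member `C=CC(=O)N(C)C`, with none, one and two methyl groups on that nitrogen. The methoxycarbonyl member `C=CC(=O)OC` puts an oxygen there, and that oxygen carries a methyl group. The formyl member `C=CC=O` puts a plain hydrogen there.

What would you predict from that alone? Let me give you a blind forecast made from the structures. The forecaster reasoned that the barrier would depend on how strongly each carbonyl group pulls electron density out of the dienophile double bond. The forecaster expected that the formyl group would pull hardest because its carbonyl carbon carries only a hydrogen. It reasoned that the methoxy oxygen would push some density back and should damp the pull at C9. The forecaster argued that nitrogen would push back better than oxygen, so the three nitrogen members should have higher barriers still. It also thought that each methyl group on nitrogen would add to that push. The expected order of rising barriers would therefore be formyl, methoxycarbonyl, carbamoyl, methylcarbamoyl and dimethylcarbamoyl.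

Now you need the ground rules for the numbers. Unless something else is named, an energy here is an electronic energy at ωB97M-V/def2-TZVP on geometries from B3LYP-D3(BJ)/def2-SVP in the gas phase, and a barrier is counted from the separated molecules. So how high are the five barriers? The blind forecast that the barriers would rise in the order the formyl member, the methoxycarbonyl member, the carbamoyl member, the methylcarbamoyl member and the dimethylcarbamoyl member does not hold: in rising order of the barrier in electronic energy above the separated molecules at ωB97M-V/def2-TZVP//B3LYP-D3(BJ)/def2-SVP in the gas phase: the dimethylcarbamoyl member, 14.2 kcal/mol; the methylcarbamoyl member, 15.3 kcal/mol, and the carbamoyl member, 15.5 kcal/mol, about the same; the methoxycarbonyl member, 16.7 kcal/mol, and the formyl member, 17.2 kcal/mol, about the same. The five barriers cover a range of 3.0 kcal/mol between the lowest and the highest value of the barrier in electronic energy above the separated molecules at ωB97M-V/def2-TZVP//B3LYP-D3(BJ)/def2-SVP in the gas phase in the series.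

What about the energies from the geometry calculation itself? Two members will do. Here you find a 6.9 kcal/mol barrier in electronic energy above the separated molecules at B3LYP-D3(BJ)/def2-SVP in the gas phase for the dimethylcarbamoyl member. Beside that stands a 9.6 kcal/mol barrier in electronic energy above the separated molecules at B3LYP-D3(BJ)/def2-SVP in the gas phase for the formyl member. All five members span a range of 2.7 kcal/mol between the lowest and the highest value of the barrier in electronic energy above the separated molecules at B3LYP-D3(BJ)/def2-SVP in the gas phase in the series.

Which other quantity moves from member to member along with the barriers? Take one at a time, and start with the energy gap between the two sides of the reaction. In rising order of the reaction energy in electronic energy between the separate, relaxed molecules of the two sides at ωB97M-V/def2-TZVP//B3LYP-D3(BJ)/def2-SVP in the gas phase: the dimethylcarbamoyl member, -50.4 kcal/mol, and the methylcarbamoyl member, -49.8 kcal/mol, and the carbamoyl member, -49.6 kcal/mol, about the same; the methoxycarbonyl member, -48.5 kcal/mol; the formyl member, -47.1 kcal/mol. Does the reaction energy go along with the barrier here? Among the five members, in every pair that differs in both, the lower barrier in electronic energy above the separated molecules at ωB97M-V/def2-TZVP//B3LYP-D3(BJ)/def2-SVP in the gas phase goes with the lower reaction energy between the separate, relaxed molecules of the two sides; in two further pairs the barrier differs though the reaction energy does not.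

Next come the two new bonds at the transition state. By bond order is meant the Wiberg bond order in the IAO basis, by charge the IAO charge, at B3LYP-D3(BJ)/def2-SVP. How far has the system travelled at that point? The transition state is early in all five members.

Now look at the two distances, and begin with the members that have nitrogen on the carbonyl carbon. C5-C4 at the transition state of the dimethylcarbamoyl member, 2.07 Å, is shorter than C7-C9, 2.45 Å. Next, C5-C4 at the transition state of the methylcarbamoyl member, 2.09 Å, is shorter than C7-C9, 2.45 Å. Beside it, C7-C9 at the transition state of the carbamoyl member, 2.45 Å, is longer than C5-C4, 2.09 Å. Turn to the member with oxygen in that place: C7-C9 at the transition state of the methoxycarbonyl member, 2.48 Å, is longer than C5-C4, 2.07 Å. And with hydrogen in that place, C7-C9 at the transition state of the formyl member, 2.57 Å, is longer than C5-C4, 2.04 Å. As for progress, at the transition state of the formyl member, C7-C9 is less advanced than C5-C4.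

What about the charges on the carbons of the second new bond? Take C7, the carbon with the bromine, in two members. There the calculation places a charge of -0.19 e on C7 at the transition state of the dimethylcarbamoyl member. Beside it comes a charge of -0.18 e on C7 at the transition state of the formyl member. At C9, the carbon bearing the varied group, you read a charge of -0.20 e on C9 at the transition state of the dimethylcarbamoyl member, and then a charge of -0.20 e on C9 at the transition state of the formyl member. The members are compared by their exo transition states, and the endo ones are left out.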